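In `[OH:5][N:6]=[CH2:4]` the nitrogen N6 carries the hydroxyl group and a double bond to the methylene end C4. In `C=[CH:8][C:1](N)=O` the carbonyl carbon C1 bears the amino group and the carbonyl oxygen, and it is joined to C8, the inner carbon of the vinyl group. The reaction as drawn is `[OH:5][N:6]=[CH2:4].C=[CH:8][C:1](N)=O>>N[CH:1]=O.C=[CH:8][N+:6]([O-:5])=[CH2:4]`. The new bonds are C8-N6 and C1-H5. C1-C8 breaks and O5-H5 breaks. O5 stays on N6 in both structures as drawn.

The forecaster reasoned that a strong carbon-carbon bond would have to break. It thought that a carbonyl carbon would be a poor acceptor for H5. It argued that nothing on the product side would pay generously for this. It inferred that the step would be costly. The forecaster pictured the lone pair of N6 adding to C8 at the start. The forecaster reasoned that C1-C8 would have to lengthen as the new bond developed and that this would put acyl-anion character on C1. Only with that character should C1 be able to strip H5 from O5. The forecaster concluded that C1-C8 would change earlier than O5-H5. With the hydrogen transfer delayed, the transition state should lie late. The path should also run in two stages, heavy-atom exchange and then the hydrogen shift.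

In the calculation, unless something else is named, an energy here is an electronic energy at B3LYP-D3(BJ)/def2-SVP in the gas phase, and a barrier is counted from the complex of the two partners. For the bonds, bond orders are Wiberg bond orders in the IAO basis. Where do C8-N6 and C1-C8 stand on the way up? At 26% of the stretch of the path in which the bonds change the electronic energy at B3LYP-D3(BJ)/def2-SVP in the gas phase is 60.6 kcal/mol above the complex of the two partners, with C8-N6 at 1.70 Å (bond order 0.53), C1-H5 at 2.06 Å (0.03), C1-C8 at 1.60 Å (0.90), O5-H5 at 0.98 Å (0.80). Where does the transition state lie? The transition state comes at 63% of the stretch of the path in which the bonds change. The blind forecast that the transition state would be late does not hold: the four forming and breaking bonds have made 47% of their change in bond order at the transition state, on average: by that measure (under 40% early, over 60% late) it is central; where it lies on the way, in per cent of the stretch, is another measure. The saddle point stands at a barrier of 83.7 kcal/mol in electronic energy above the complex of the two partners at ωB97M-V/def2-TZVP//B3LYP-D3(BJ)/def2-SVP in the gas phase. The path's own profile has a barrier of 80.0 kcal/mol in electronic energy above the complex of the two partners at B3LYP-D3(BJ)/def2-SVP in the gas phase. On the height of this saddle point, the blind forecast of 55.0 kcal/mol for the barrier in electronic energy above the complex of the two partners at B3LYP-D3(BJ)/def2-SVP in the gas phase was 25.0 kcal/mol too low. Do the bonds change together or one after the other? Along the path C1-C8 lags behind C8-N6. Concerning the sequence, the blind forecast that C1-C8 would change before O5-H5 along the path stays open: the calculation does not settle it. The forecast that the path would run in two stages does not hold: the path has a single stage. Then C1-H5 and O5-H5 are the bonds to read. At 98% of the stretch of the path in which the bonds change the electronic energy at B3LYP-D3(BJ)/def2-SVP in the gas phase is 43.2 kcal/mol above the complex of the two partners, with C8-N6 at 1.48 Å (bond order 0.94), C1-H5 at 1.10 Å (0.83), C1-C8 at 2.47 Å (0.04), O5-H5 at 1.74 Å (0.06). The point at 98% of that stretch is not the path's end: its energy stands 24.0 kcal/mol above the minimum at the product end of the path. The calculation gives a reaction energy in electronic energy between the minima at the two ends of the path at B3LYP-D3(BJ)/def2-SVP in the gas phase that comes to 19.2 kcal/mol.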